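How high is the barrier of the step `c1cc(cc(c1C)Nc1nc(nc(NC2CCCC2)c1C#N)N)C(=O)N(C[CH:9]=[CH2:3])c1[c:1]cnn1CC>>c1(nc(nc(Nc2c(ccc(c2)C(=O)N2C[C@H:9]([CH2:3])[c:1]3c2n(CC)nc3)C)c1C#N)N)NC1CCCC1`?

The drawing shows an attack of an aryl radical on an allyl group that closes a five-membered ring.

The reactant carries its unpaired electron on C1, a carbon of the ring with two adjacent nitrogen atoms, and an ethyl group sits on one of those nitrogens. The ring carbon next to C1 bears the amide nitrogen, and that nitrogen holds the allyl group and the amide carbonyl. C9 is the inner carbon of the allyl double bond and C3 is its terminal carbon. One bond forms, C9-C1, and C3-C9 becomes a single bond. In the product, C3 is a methylene carbon attached to C9 and bearing the unpaired electron. The product has a second ring of five atoms, which shares an edge with the first and holds the amide nitrogen.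

How far apart are C9 and C1 in the transition structure, and how long is C3-C9 there? The calculation yields a C9-C1 length of 2.24 Å in the transition structure and C3-C9 measuring 1.35 Å in the transition structure. For comparison, the drawn double bond has C3-C9 measuring 1.32 Å in the path's first minimum. The new ring bond and its neighbour come to C9-C1 measuring 1.51 Å at the path's product end and C3-C9 measuring 1.48 Å at the product end of the path.

What does the closure cost? For the energies, gas-phase electronic energy is meant, measured from the starting minimum. The geometries and energies were obtained with OrbMol v2 (a neural network potential). The closure of the ring faces a 5.7 kcal/mol barrier. And where does the product lie against the reactant? The calculation arrives at a -31.1 kcal/mol reaction energy between the minima at either end. The path began from a single starting conformer. The potential stands in for ωB97M-V with def2-TZVPD.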